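Let us start with what stands on the board: `C1CC1[N+:4](=[CH2:9])[O-:3].CC(C)C[C:7]#[CH:1]>>CC(C)C[C:7]1=[CH:1][CH2:9][N:4](C2CC2)[O:3]1`. The nitrone `[CH2:9]=[N+:4]([O-:3])C1CC1` carries a cyclopropyl ring on N4, two hydrogens on C9 and a formal negative charge on O3, with the formal positive charge on N4 itself. The alkyne `[CH:1]#[C:7]CC(C)C` has a hydrogen on C1 and an isobutyl group on C7. On the product side C9 is joined to C1 and O3 is joined to C7, so a ring of five atoms closes. C9-N4 drops to a single bond and C1-C7 to a double bond in the same step.

Now we make the one change. We take the isobutyl group off C7 and put a pentafluorophenyl group there, which gives the alkyne `[CH:1]#[C:7]c1c(F)c(F)c(F)c(F)c1F`, and we leave the nitrone as it is. The changed group is bonded directly to C7, an atom that gains a new bond in this step, and C1 is its neighbour.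

What might one say from the structures alone? The forecaster reasoned that the isobutyl group would raise the empty orbital of the alkyne, which would leave a comparatively high barrier. It reasoned that the five fluorines would pull density off the alkyne and lower its empty orbital, which would strengthen the interaction with the filled orbital of the nitrone. The forecaster pictured the aryl ring as a further help, since charge appearing at C7 and C1 should spread over the ring. The forecaster concluded that the pentafluorophenyl member would have the lower barrier, and it guessed a size for the gap as well.

The setting, unless another is named: electronic energy, ωB97M-V/def2-TZVP//B3LYP-D3(BJ)/def2-SVP, the gas phase, with a barrier measured from the separated molecules. On the direction of the effect: the blind forecast that the pentafluorophenyl member would have the lower barrier holds: the barrier in electronic energy above the separated molecules at ωB97M-V/def2-TZVP//B3LYP-D3(BJ)/def2-SVP in the gas phase for the pentafluorophenyl member, 11.5 kcal/mol, is lower than that for the isobutyl member, 13.5 kcal/mol. The blind forecast of 3.0 kcal/mol for the gap by which the pentafluorophenyl member would lie below the other, both barriers taken in electronic energy above the separated molecules at ωB97M-V/def2-TZVP//B3LYP-D3(BJ)/def2-SVP in the gas phase, came out 1.0 kcal/mol too large, which counts as a hit.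

In the calculation, the barrier in electronic energy above the separated molecules at ωB97M-V/def2-TZVP//B3LYP-D3(BJ)/def2-SVP in the gas phase of the isobutyl member lies 2.0 kcal/mol above that of the pentafluorophenyl member. A second pair of barriers stands beside these two. The barrier in electronic energy above the separated molecules at B3LYP-D3(BJ)/def2-SVP in the gas phase for the isobutyl member, 8.7 kcal/mol, is higher than that for the pentafluorophenyl member, 4.5 kcal/mol.

Let us now stand at each transition state and go through the bonds. The bond orders are of Wiberg's kind, in the IAO basis and the charges are IAO charges, at B3LYP-D3(BJ)/def2-SVP. The changed group stands on C7. The bond to ask about next is O3-C7, and then C9-C1 at the other end of the alkyne. At the transition state of the pentafluorophenyl member, C9-C1 is further along than O3-C7.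

How evenly do the two new bonds form in each member? The synchronicity at the transition state of the isobutyl member, 0.83, is larger than that at the transition state of the pentafluorophenyl member, 0.64. And what of their mean progress, and of the two nitrone atoms that take them on? The two members are about the same in the mean share of their change in bond order that the two forming bonds have made, the charge on C9 and the charge on O3, all at the transition state. Where on the path do these saddle points sit? The transition state is early in both members.

Where does the step end once the ring has closed? The reaction energy in electronic energy between the separate, relaxed molecules of the two sides at ωB97M-V/def2-TZVP//B3LYP-D3(BJ)/def2-SVP in the gas phase for the pentafluorophenyl member, -51.1 kcal/mol, is higher than that for the isobutyl member, -52.8 kcal/mol.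

That leaves the two alkyne carbons at the transition state. On the carbon that carries the group, the charge on C7 at the transition state of the isobutyl member, 0.03 e, is more positive than that at the transition state of the pentafluorophenyl member, 0.00 e. At its neighbour, the charge on C1 at the transition state of the pentafluorophenyl member, -0.20 e, is more positive than that at the transition state of the isobutyl member, -0.28 e.

Does the charge on C1 at the transition state go along with the barrier here?

In this pair the lower barrier in electronic energy above the separated molecules at ωB97M-V/def2-TZVP//B3LYP-D3(BJ)/def2-SVP in the gas phase goes with the less negative charge on C1 at the transition state.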